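The reactant `[CH2:9]=[CH:5][CH2:6][O:4][C:2](=[CH2:7])c1c(F)c(F)c(F)c(F)c1F` carries a pentafluorophenyl ring on C2. The same carbon bears O4 through a single bond and the methylene end C7 through a double bond. O4 in turn carries an allyl chain: C6 is a methylene group joined to C5, and C5 is joined by a double bond to the terminal C9. Drawn from left to right, with these labels, the whole reaction is `Fc1c(F)c(F)c([C:2]([O:4][CH2:6][CH:5]=[CH2:9])=[CH2:7])c(F)c1F>>Fc1c(F)c(F)c([C:2](=[O:4])[CH2:7][CH2:9][CH:5]=[CH2:6])c(F)c1F`. As drawn, from left to right, this step is a Claisen-type [3,3]-sigmatropic rearrangement of an allyl vinyl or allyl aryl ether, sulfide or amine. In the drawn product C2 is a ketone carbon that keeps its fluorinated ring, and the chain C7, C9, C5, C6 ends in a double bond. Reading the two sides against each other, C7-C9 forms and O4-C6 breaks. C2-O4 rises to a double bond and C7-C2 drops to a single bond, while C6-C5 rises to a double bond and C5-C9 drops to a single bond.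

The forecaster reasoned that the step would run in one stage through one saddle point, with both bond changes under way at once. It reasoned that O4-C6 would change before C7-C9, since that carbon-oxygen bond would be weak and its loosening would gain carbonyl character early. The new carbon-oxygen double bond should make the reaction strongly exothermic, and the forecaster inferred that the transition state would lie early. The forecaster thought that the pentafluorophenyl ring should stabilise the emerging carbonyl and bring the barrier somewhat below that of the parent allyl vinyl ether.

For the energies that come next, the level is B3LYP-D3(BJ)/def2-SVP in the gas phase, the energies are given in electronic energy and a barrier is counted from the minimum at the reactant end of the path, unless something else is named. For the bonds, bond orders are Wiberg bond orders in the IAO basis and charges are IAO charges. The two bonds to watch are C7-C9 and O4-C6: 4% into the stretch of the path in which the bonds change, the electronic energy at B3LYP-D3(BJ)/def2-SVP in the gas phase stands at 12.7 kcal/mol above the minimum at the reactant end of the path; C7-C9 is 2.69 Å long (bond order 0.05), O4-C6 is 1.48 Å long (0.87). The ring of six atoms at the transition state, C7, C2, O4, C6, C5 and C9, is a chair.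

Where does the transition state lie on this stretch? The transition state is reached at 41% of the stretch of the path in which the bonds change. Concerning the place of the saddle point, the blind forecast that the transition state would be early does not hold: early or late is judged here by the bond orders: on average the two forming and breaking bonds have come 40% of their way at the transition state (early under 40%, late over 60%), which makes it central; the place on the way, in per cent of the stretch, is a second measure. How high is that saddle point? The calculation puts the climb at a 30.9 kcal/mol barrier above the minimum at the reactant end of the path, in electronic energy at ωB97M-V/def2-TZVP//B3LYP-D3(BJ)/def2-SVP in the gas phase, beside a 24.8 kcal/mol barrier above the minimum at the reactant end of the path, in electronic energy at B3LYP-D3(BJ)/def2-SVP in the gas phase. The blind forecast of 26.0 kcal/mol for the barrier in electronic energy above the minimum at the reactant end of the path at B3LYP-D3(BJ)/def2-SVP in the gas phase proved 1.2 kcal/mol too high, which counts as a hit.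

Do O4-C6 and C7-C9 change together or one after the other? O4-C6 has made half of its change by 42% of the stretch of the path in which the bonds change, and C7-C9 has made half of its change by 55% of that stretch. At the transition state, O4-C6 is further along than C7-C9. The blind forecast that O4-C6 would change before C7-C9 along the path has the numbers leaning in its favour: they put O4-C6 ahead, though not by enough on every measure for a firm call. Regarding the course of the path, the forecast that the path would run in one stage holds: the path has a single stage.

Then C7-C9 and O4-C6 are the bonds to read again: 74% into the stretch of the path in which the bonds change, the electronic energy at B3LYP-D3(BJ)/def2-SVP in the gas phase stands at 11.2 kcal/mol above the minimum at the reactant end of the path; C7-C9 is 1.94 Å long (bond order 0.74), O4-C6 is 2.21 Å long (0.13). At 74% of that stretch the path is not yet at its end: the energy there lies 30.8 kcal/mol above the minimum at the product end of the path. The step has a -19.6 kcal/mol reaction energy between the minima at the two ends of the path, in electronic energy at B3LYP-D3(BJ)/def2-SVP in the gas phase.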